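Let us start with what the forecaster had on the desk. It had the drawn structures, the list of bonds that change, and the questions to be answered. It had no geometry, no energy and no frequency. You are in the same position for the next minute, so look at the reaction with me: `C[C@H]1[CH2:8][CH:2]=[CH:3][C@H:6]1O>>C[C@H]1[CH:8]=[CH:2][CH:3]=[C:6]1O.[H][H]`.

What does the drawing tell you? The reactant `C[C@H]1[CH2:8][CH:2]=[CH:3][C@H:6]1O` is a five-membered carbon ring with one double bond, between C2 and C3. C8 is joined to C2 and carries H8. C6 is joined to C3 and carries H6 and the hydroxyl group. The remaining ring carbon bears the methyl group and joins C8 to C6. In the products, `C[C@H]1[CH:8]=[CH:2][CH:3]=[C:6]1O` and `[H][H]`, both hydrogens have left the ring. So C8-H8 breaks, C6-H6 breaks, and H8-H6 forms. C8-C2 rises to a double bond, C2-C3 drops to a single bond, and C3-C6 rises to a double bond.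

How did the forecaster reason from there? The forecaster pictured six electrons moving in a closed loop in a single event. It reasoned that giving up two bonds from carbon to hydrogen for one hydrogen molecule and one extra pi bond would cost energy overall. The forecaster concluded that the transition state should therefore lie past the midpoint. It expected the new bond between the two hydrogens to be close to finished there, and it expected the bonds from carbon to hydrogen to be clearly stretched. On the barrier, the forecaster held that hydrogen losses of this kind should be costly. It thought that the hydroxyl group and the conjugation of the product would take something off that cost.

Now to the calculation, geometry to begin with. At the start the calculation gives C8-H8 at 1.11 Å at the reactant end of the path and C6-H6 at 1.11 Å. The saddle point it finds shows H8-H6 at 1.00 Å and C8-H8 at 1.52 Å and C6-H6 at 1.59 Å at the transition state, and the free hydrogen molecule ends with H8-H6 at 0.76 Å at the product end of the path. Is this saddle point really the motion of the hydrogens? The calculation gives a single imaginary frequency of 1402i cm-1, and of the stretching of the three forming and breaking bonds in the imaginary mode, H8-H6 makes up 41%.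

How far have the bonds come? You need a convention before you can ask that: charges are IAO charges and bond orders are Wiberg bond orders in the IAO basis, at B3LYP-D3(BJ)/def2-SVP. On that footing the calculation gives an H8-H6 bond order of 0.47 at the transition state, a C8-H8 bond order of 0.42 and a C6-H6 bond order of 0.37. For the two bonds from carbon to hydrogen, at the transition state, C6-H6 and C8-H8 are about equally far along. According to the calculation, along the path C6-H6 and C8-H8 change together, and the path has a single stage. Averaged over the set, the three forming and breaking bonds have made 54% of their change in bond order on average at the transition state. The carbon skeleton is in between as well, with a C8-C2 bond order of 1.37, a C2-C3 bond order of 1.50 and a C3-C6 bond order of 1.31.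

Do the hydrogens carry charge as they leave? The calculation gives a charge of 0.03 e on H8 and a charge of -0.03 e on H6.

Then the energies, and again a convention comes in front: what follows is electronic energy at ωB97M-V/def2-TZVP on geometries from B3LYP-D3(BJ)/def2-SVP in the gas phase wherever nothing else is named, with each barrier counted from the minimum at the reactant end of the path. The calculation finds a reaction energy of 26.8 kcal/mol in electronic energy between the minima at the two ends of the path at ωB97M-V/def2-TZVP//B3LYP-D3(BJ)/def2-SVP in the gas phase. How high is the climb to the saddle point? According to the calculation, the same saddle point gives a barrier in electronic energy above the minimum at the reactant end of the path in the gas phase of 55.2 kcal/mol at B3LYP-D3(BJ)/def2-SVP, 61.9 kcal/mol at M06-2X/def2-TZVP and 60.8 kcal/mol at ωB97M-V/def2-TZVP.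

That leaves the guesses, one at a time. On the new bond between the hydrogens: the blind forecast of 0.96 Å for H8-H6 at the transition state came out 0.04 Å too short, which counts as a hit. On the bond at C8: the forecast of 1.45 Å for C8-H8 came out 0.07 Å too short, which counts as a hit. On the place of the saddle point along the path: the blind forecast that the transition state would be late does not hold: this is a central transition state. On the height: the blind forecast of 47.0 kcal/mol for the barrier in electronic energy above the minimum at the reactant end of the path at ωB97M-V/def2-TZVP//B3LYP-D3(BJ)/def2-SVP in the gas phase came out 13.8 kcal/mol too low.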